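What exactly changes between the atoms of this alcohol and this ketone, and how high is the barrier of that change?

Let us begin with the groups as drawn, in the whole reaction: `[CH3:7][OH:5].C1CC[C:4](=[O:3])C1>>[CH2:7]=[O:5].C1CC[CH:4]([OH:3])C1`. On the left, `[CH3:7][OH:5]` is methanol. Its carbon C7 carries the hydroxyl oxygen O5, O5 carries H5, and H7 is one of the three hydrogens on C7. Besides O5, C7 bears nothing but hydrogens. The partner, `[O:3]=[C:4]1CCCC1`, is cyclopentanone, a ring of five carbon atoms. One ring carbon, C4, bears the carbonyl oxygen O3 through a double bond, and the two neighbours of C4 in the ring are methylene carbons.

The step drawn here, read from left to right, is an uncatalysed transfer of two hydrogens from an alcohol to a carbonyl group.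

Now follow each of the two hydrogens. H7 sits on carbon C7 on the left and on carbon C4 on the right: the H7-C7 bond breaks and the H7-C4 bond forms. H5 sits on oxygen O5 on the left and on oxygen O3 on the right: the O5-H5 bond breaks and the H5-O3 bond forms. The two carbon-oxygen bonds change as well: C7-O5 rises to a double bond, and C4-O3 drops to a single bond. The ring keeps all five of its carbons, and the right side of the reaction again shows two separate molecules. What is new there is a carbonyl group in formaldehyde, `[CH2:7]=[O:5]`, where O5 now bears no hydrogen, and a secondary alcohol in cyclopentanol, `[OH:3][CH:4]1CCCC1`, where C4 now bears the former H7 and O3 now bears the former H5.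

Electronic energies in the gas phase, barriers from the separated molecules; both levels on geometries from B3LYP-D3(BJ)/def2-SVP.

The barrier of this step: 30.2 kcal/mol at B3LYP/def2-SVP; 25.9 kcal/mol at B3LYP-D3(BJ)/def2-SVP; the move, -4.3 kcal/mol.

In its class, 38 steps computed alike, the same change comes to -4.9 kcal/mol in the median and to between -7.0 kcal/mol and -4.0 kcal/mol in eight of ten: this step lies inside that span.

What to allow for on a next step of this class computed alike: 2.1 kcal/mol around the barrier at B3LYP/def2-SVP with the class's median added, as in eight of ten or more of these steps.

For this step the sum is 25.3 kcal/mol and the barrier at B3LYP-D3(BJ)/def2-SVP 25.9 kcal/mol: 0.6 kcal/mol apart, within the allowance. This step's barrier is better taken from ωB97M-V/def2-TZVP, which on the same geometries gives 34.7 kcal/mol.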